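Which groups sit on the reacting atoms of `C[C:4]#[N+:1][CH2-:3].C[C:9]#[C:6]c1ccccc1F>>C[C:4]1=[N:1][CH2:3][C:6](c2ccccc2F)=[C:9]1C`?

As drawn, from left to right, this step is a 1,3-dipolar cycloaddition of a nitrile ylide to an alkyne.

In the ylide `[CH2-:3][N+:1]#[C:4]C`, the chain runs C4, N1, C3. C4 bears a methyl group and is joined to N1 by a triple bond. N1 carries the formal positive charge. C3 is a methylene end, singly bonded to N1, and carries the formal negative charge.

In the alkyne `C[C:9]#[C:6]c1ccccc1F`, C9 and C6 are the two carbons of the triple bond. C9 bears a methyl group. C6 bears a fluorophenyl group, with the fluorine on the ring carbon next to the one attached to C6.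

Which bonds change between these two molecules? C4-C9 forms, joining the methyl-bearing carbon of the ylide to the methyl-bearing carbon of the alkyne. C3-C6 forms, joining the methylene end to the aryl-bearing carbon. C9-C6 drops to a double bond.

What is new in the product `C[C:4]1=[N:1][CH2:3][C:6](c2ccccc2F)=[C:9]1C`? It has a five-membered ring of C4, N1, C3, C6 and C9. N1 is now neutral and doubly bonded to C4, and C3 is a ring methylene.

The two barriers told here count from the separated molecules; in this class two molecules meet at the saddle point; all at B3LYP-D3(BJ)/def2-SVP, geometries and harmonic frequencies too, as ideal gases at 298.15 K and 1 atm each.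

To reach a free energy of activation the electronic barrier is corrected for zero-point energy, for thermal enthalpy and, through minus the temperature times its change, for entropy.

This step's barrier is 5.5 kcal/mol in electronic energy and 18.3 kcal/mol in free energy: a correction of +12.8 kcal/mol.

At the saddle point the two partners travel and tumble as one body; the free motion that is lost shows in the entropy term, +12.3 kcal/mol by itself.

167 steps counted for the class: a median correction of +12.6 kcal/mol, four in five between +11.6 kcal/mol and +13.7 kcal/mol; this step's correction lies inside that range.

With only the electronic barrier of a further step in hand: add 12.6 kcal/mol, keep 1.1 kcal/mol as margin; at least four of five counted steps lay inside.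

On this step the rule predicts 18.1 kcal/mol, the calculation finds 18.3 kcal/mol, 0.2 kcal/mol away, inside the margin.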